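The reactant `C/[CH:7]=[C:9](/C)[C:6](=[O:4])[NH:3]N` is one chain. The carbonyl carbon C6 carries the oxygen O4, the nitrogen N3 and the alkene carbon C9. N3 bears one hydrogen and an amino group. C9 bears a methyl group and is doubly bonded to C7, which bears a methyl group and one hydrogen.

Which bonds must change to reach `C[C@@H:7]([C:9](C)=[C:6]=[O:4])[NH:3]N`? N3-C7 forms and N3-C6 breaks. C9-C7 drops to a single bond and C6-C9 rises to a double bond. The nitrogen group moves along the chain from one carbon to another, and nothing enters or leaves the molecule. The four atoms N3, C6, C9 and C7 make up the ring of the transition state.

What would one expect from the structures alone? The forecaster reasoned that the nitrogen is a poor leaving group, so that simply stretching its bond to the carbonyl carbon would be costly. It reasoned that the nitrogen lone pair would start to bond to C7 in the manner of a conjugate addition. The forecaster therefore expected N3-C7 to change before N3-C6, and it expected a path in two stages through one saddle. The forecaster judged the step to be uphill, since the product should have given up the conjugation of the reactant. From this the forecaster inferred that the transition state would be late. The four-membered ring and the making of a ketene should, in the forecaster's view, put the barrier high.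

Two conventions come before the walk along the path. For the energies, energies are given in electronic energy at B3LYP-D3(BJ)/def2-SVP in the gas phase, unless something else is named, and a barrier is counted from the minimum at the reactant end of the path. For the bonds, bond orders are Wiberg bond orders in the IAO basis and charges are IAO charges.

Where do the atoms stand at the start of the stretch? The thing to look at is the distance from N3 to C7 across the chain, beside the bond from N3 to the carbonyl carbon: 1% into the stretch of the path in which the bonds change, the electronic energy at B3LYP-D3(BJ)/def2-SVP in the gas phase stands at 10.5 kcal/mol above the minimum at the reactant end of the path; N3-C7 is 2.95 Å long (bond order 0.01), N3-C6 is 1.42 Å long (1.05).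

What do the same two contacts look like in the middle of the stretch? There the ring of four atoms is the thing to inspect: 50% into that stretch the energy stands at 58.2 kcal/mol; N3-C7 is 2.08 Å long (bond order 0.35), N3-C6 is 1.52 Å long (0.87).

Where does the saddle lie? The calculation gives its place directly: the transition state comes at 53% of the stretch of the path in which the bonds change. On its position: the blind forecast that the transition state would be late does not hold: judged by how far the bond changes have come, the transition state is early.

How do the two bonds at nitrogen share the path? For the new bond, N3-C7 reaches half of its change at 54% of the stretch of the path in which the bonds change. For the old bond, N3-C6 reaches half of its change at 71% of that stretch. On the sequence: the blind forecast that N3-C7 would change before N3-C6 along the path has the numbers leaning in its favour: they put N3-C7 ahead, though not by enough on every measure for a firm call. On the shape of the path: the forecast that the path would run in two stages does not hold: the path has a single stage.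

How high is the climb? For the path itself the calculation gives a 59.2 kcal/mol barrier in electronic energy above the minimum at the reactant end of the path at B3LYP-D3(BJ)/def2-SVP in the gas phase. Single points on the same geometries give a 60.4 kcal/mol barrier in electronic energy above the minimum at the reactant end of the path at ωB97M-V/def2-TZVP//B3LYP-D3(BJ)/def2-SVP in the gas phase. On the height: the blind forecast of 50.0 kcal/mol for the barrier in electronic energy above the minimum at the reactant end of the path at B3LYP-D3(BJ)/def2-SVP in the gas phase came out 9.2 kcal/mol too low.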